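`[H]/N=[CH:6]\[O:3]C.[H]/[N:1]=[CH:2]/C(=C)C>>[H]/N=[CH:6]\[NH:1][CH:2](C(=C)C)[O:3]C`: make N1-C6 and C2-O3, break O3-C6, and C2-N1 drops to a single bond. The steps classed with this one are steps that start from two molecules, taken from a public data set and computed anew; they share one pattern of bonds with it: a carbon-nitrogen bond forms, a carbon-oxygen bond forms, a carbon-oxygen bond breaks and a carbon-nitrogen double bond becomes a single bond. In the steps of one class the same bonds change and the same ones share an atom; the members have at most 10 non-hydrogen atoms.

One molecule is a small imidate. C6 carries one hydrogen, a double bond to an unlabelled nitrogen that has its own hydrogen, and O3, and O3 carries a methyl group. Its partner is an imine. N1 carries one hydrogen and a double bond to C2, and C2 carries one hydrogen and an isopropenyl group, whose inner carbon holds a methylene end and a methyl group. Both molecules are open chains with no formal charges. The step carries the methoxy group from C6 over to C2, and N1 becomes attached to C6 in the same step. At the saddle point, N1, C2, O3 and C6 form a ring of four atoms. In the product, N1 is an amine nitrogen bearing one hydrogen, C2 and C6. C2 is now a saturated carbon with one hydrogen, the isopropenyl group, N1 and the methoxy oxygen O3, and C6 bears N1 where O3 stood.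

Counted from the separated molecules: electronic energies, gas phase, geometries from B3LYP-D3(BJ)/def2-SVP throughout. This step's barrier is 60.4 kcal/mol at B3LYP/def2-SVP and 53.3 kcal/mol at B3LYP-D3(BJ)/def2-SVP: it moves by -7.1 kcal/mol. For that change the class's median is -5.7 kcal/mol over 70 steps computed alike; eight of ten lie between -7.2 kcal/mol and -4.4 kcal/mol; this step lies inside that span. What carries over to a next step computed alike is the barrier at B3LYP/def2-SVP plus the class's median, with an allowance of 1.5 kcal/mol, as an estimate of the barrier at B3LYP-D3(BJ)/def2-SVP: in the class itself that held for eight of ten or more of the steps. Left as it stands, this step's 60.4 kcal/mol at B3LYP/def2-SVP lies 7.1 kcal/mol from its barrier at B3LYP-D3(BJ)/def2-SVP; once the median is added the distance is 1.4 kcal/mol (the sum: 54.7 kcal/mol): within the allowance. This step is itself among the 70 steps counted.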